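`[N-:2]=[N+:3]=[O:7].O=C1C=CC(=O)N1C[CH:9]=[CH2:5]`

How far along its path does the saddle point lie when nitrous oxide adds across the allyl double bond of this maleimide, and where does that stand among steps of its kind?

Let us start with the bonds to be made, O7-C9 and N2-C5, and read them off the reaction as drawn: `[N-:2]=[N+:3]=[O:7].O=C1C=CC(=O)N1C[CH:9]=[CH2:5]>>O=C1C=CC(=O)N1C[C@H:9]1[O:7][N:3]=[N:2][CH2:5]1`.

As drawn, from left to right, this step is a 1,3-dipolar cycloaddition of nitrous oxide to an alkene.

Now take the partners one at a time. One partner, `[N-:2]=[N+:3]=[O:7]`, is nitrous oxide, a chain of three atoms with N3 in the middle, N2 at one terminus and O7 at the other. It is drawn with two double bonds, N2-N3 and N3-O7. N2 carries a formal negative charge, N3 a formal positive charge, and O7 carries none. None of these three atoms bears a substituent.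

The other partner, `[CH2:5]=[CH:9]CN1C(=O)C=CC1=O`, is a maleimide whose ring nitrogen carries an allyl group. Its ring has five atoms: the nitrogen, the two carbonyl carbons on either side of it, and two alkene carbons joined by a double bond of their own. The allyl group starts with a methylene on that ring nitrogen, and this methylene is joined to C9. C9 is doubly bonded to C5, the terminal carbon.

So what happens to the bonds? Two bonds form: O7 joins C9, and N2 joins C5. O7-N3 drops to a single bond, and C9-C5 drops to a single bond. In the product, `O=C1C=CC(=O)N1C[C@@H:9]1[CH2:5][N:2]=[N:3][O:7]1`, N2-N3 is drawn as a double bond. That product holds a new ring of five atoms, running C9, O7, N3, N2, C5, and its drawing shows no formal charges.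

Next, look at what sits on the reacting carbons. C5 bears two hydrogens and no other group, and in the product it is a methylene between N2 and C9. C9 bears one hydrogen and the methylene that leads to the imide nitrogen, and in the product it holds four different neighbours. The two carbonyl groups and the double bond of the maleimide ring stand unchanged in the product.

At the saddle point, N2, N3, O7, C9 and C5 form a ring of five atoms.

Counted from the complex of the two partners, the energies are electronic, at B3LYP-D3(BJ)/def2-SVP in the gas phase; how far a bond has come is measured by the share made of its change in Wiberg bond order from end to end of the path.

The step has a barrier of 27.5 kcal/mol and a reaction energy of -3.5 kcal/mol.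

At the saddle point O7-C9 measures 2.09 Å (bond order 0.33) and N2-C5 measures 1.99 Å (bond order 0.46).

On the mean the two forming bonds have come 41% of their way at the saddle point; the 71 steps of its class computed alike show a median of 42%, eight of ten between 39% and 46%: this step lies inside that span.

Halved at the median of their reaction energies, +0.9 kcal/mol, these steps show a median of 40% at the saddle points of the half with the lower reaction energies and of 44% in the other half: in this class the bonds have come less far at the saddle points of the steps with the lower reaction energies; this step is of the half with the lower reaction energies.

Its class beside two others computed alike, in the order of their median reaction energies; each gives that median and the median of how far the bonds have come at the saddle points: 120 steps of the kind an epoxidation of an alkene by a peracid (the Prilezhaev reaction): -52.6 kcal/mol, 28%; 90 steps of the kind a Wolff rearrangement: -23.2 kcal/mol, 40%; this step's own class, 71 steps: +0.9 kcal/mol, 42%.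

A next step of this step's class has 4 points to allow for around the class's median: eight of ten or more of its steps keep within that; less far the lower that next step's reaction energy. At the more reliable ωB97M-V/def2-TZVP the median reaction energy for this step's class would be about -5 kcal/mol in place of +0.9 kcal/mol, so over half of the steps counted for it are downhill, not uphill. At ωB97M-V/def2-TZVP the median reaction energy for the Wolff rearrangement would be about -33 kcal/mol in place of -23.2 kcal/mol.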